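Student: Which bonds have to be made and broken to get from left to right in `Fc1ccc(/[CH:6]=[S+:1]/[O-:8])cc1.CS[CH:9]=[CH2:2]>>CS[C@@H:9]1[C@H:6](c2ccc(F)cc2)[S:1][O:8][CH2:2]1`, and what barrier goes with that?

Tutor: Two bonds have to be made, C6-C9 and O8-C2, and two double bonds have to give way: C6-S1 drops to a single bond, and C9-C2 drops to a single bond. The step drawn here, read from left to right, is a 1,3-dipolar cycloaddition of a sulfine (a thiocarbonyl oxide) to an alkene. This sulfine has two forms, and this step starts from the one with the larger group on carbon across from the oxygen; its barrier and reaction energy count from that form alone. Take the sulfine `[O-:8]/[S+:1]=[CH:6]/c1ccc(F)cc1` atom by atom. C6 carries one hydrogen and a phenyl ring with fluorine para to C6, and it is doubly bonded to S1, which bears a formal positive charge. O8 is singly bonded to S1 and bears a formal negative charge. The alkene `[CH2:2]=[CH:9]SC` has a methylthio group and one hydrogen on C9, while C2 is a methylene end. The product `CS[C@H:9]1[CH2:2][O:8][S:1][C@H:6]1c1ccc(F)cc1` is a saturated five-membered ring with sulfur and oxygen side by side and no formal charges, and C6 and C9 are its two stereocentres. At the saddle point the reacting atoms form a ring of five, and that transition state is endo, with the methylthio group as the reference group.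

The level is B3LYP-D3(BJ)/def2-SVP throughout, and the kind of energy is electronic; each barrier stands above the separated molecules; the structures are the gas-phase ones throughout, and a solvent model is laid on them in single-point calculations. This step has a barrier of 5.6 kcal/mol in the gas phase and one of 7.3 kcal/mol in a conductor-like polarizable continuum model of toluene: a change of +1.7 kcal/mol. In the class as counted, 492 steps, eight of ten shifts lie from +0.7 kcal/mol to +1.9 kcal/mol, around a median of +1.3 kcal/mol; this step, itself counted, lies within that span. As for a further step of this class, add 1.3 kcal/mol to its barrier in the gas phase to estimate the one in the conductor-like model of toluene, the margin being 0.6 kcal/mol, the farthest that the span runs from its median; the margin is on the shift alone, not on how true the continuum model is. Worked through for this step, 5.6 kcal/mol plus 1.3 kcal/mol equals 6.9 kcal/mol; the calculation in the conductor-like model of toluene gives 7.3 kcal/mol, so that 0.4 kcal/mol lies between the two, inside the margin; the barrier in the gas phase, left as it is, lies 1.7 kcal/mol from the value computed in the conductor-like model of toluene. A basis as small as def2-SVP describes oxidised sulfur poorly. B3LYP-D3(BJ)/def2-SVP puts this step's gas-phase barrier too low: on the same geometries ωB97M-V/def2-TZVP gives 17.7 kcal/mol.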